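A forecaster working from the drawn structures could see which atoms are joined and which bonds are to change; it could see no computed number. The step as drawn is `FC(F)(F)O/[CH:1]=[CH:2]/[CH:5]=[CH:4]/CCCC[CH:8]=[CH2:6]>>FC(F)(F)O[C@H:1]1[CH2:6][C@@H:8]2CCCC[C@H:4]2[CH:5]=[CH:2]1`.

As drawn, from left to right, this step is an intramolecular Diels-Alder reaction.

The open chain carries a trifluoromethoxy group on C1. Double bonds join C1 to C2 and C5 to C4, and C2 is joined to C5 by a single bond, so these four carbons make up the diene. A tether of four methylene carbons links C4 to C8, and C8 is doubly bonded to the terminal carbon C6, which makes this alkene the dienophile. Two bonds form, C4-C8 and C1-C6. C5-C2 rises to a double bond, while C4-C5, C2-C1 and C8-C6 each drop to a single bond. The product has two fused six-membered rings, and the ring with the remaining double bond also bears the trifluoromethoxy group.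

The forecaster reasoned that the alkene had no activating group and that the trifluoromethoxy group was only a weak donor. It reasoned that the tether would give an entropic benefit and do little for the electronic barrier. The forecaster therefore expected the barrier of an unactivated thermal reaction. The forecaster argued that the tether would hold C4 and C8 close and that neither carbon bore a donor, so C4-C8 should be the more advanced bond. The forecaster supposed that the oxygen on C1 would raise the electron density there (probably a mistake, as its π donation enriches C2 and C4 instead) and make the C1 terminus reluctant to pyramidalize, so C1-C6 should be noticeably longer than C4-C8. The forecaster judged both distances to lie in a normal range, so the transition state should be central.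

The energy of the climb is the next question. What follows is electronic energy at ωB97M-V/def2-TZVP on geometries from B3LYP-D3(BJ)/def2-SVP in the gas phase wherever nothing else is named, with each barrier counted from the minimum at the reactant end of the path. The calculation gives a 21.1 kcal/mol barrier in electronic energy above the minimum at the reactant end of the path at ωB97M-V/def2-TZVP//B3LYP-D3(BJ)/def2-SVP in the gas phase. The blind forecast of 27.0 kcal/mol for the barrier in electronic energy above the minimum at the reactant end of the path at ωB97M-V/def2-TZVP//B3LYP-D3(BJ)/def2-SVP in the gas phase was 5.9 kcal/mol too high. For the step as a whole, the two ends of the path are separated by a -48.9 kcal/mol reaction energy in electronic energy between the minima at the two ends of the path at ωB97M-V/def2-TZVP//B3LYP-D3(BJ)/def2-SVP in the gas phase.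

The path has a single stage, and the saddle point has a single imaginary frequency of 500i cm-1. Of the stretching of the two forming bonds in the imaginary mode, C4-C8 makes up 48%.

The geometry of the saddle point comes next, beginning at the tether. The optimised structure has a C4-C8 distance of 2.28 Å at the transition state. The forecast of 2.15 Å for C4-C8 was 0.13 Å too short, which counts as a hit. At the oxygen-bearing terminus, the same structure has a C1-C6 distance of 2.25 Å. The forecast of 2.38 Å for C1-C6 was 0.13 Å too long, which counts as a hit. For comparison, the finished ring has a C4-C8 distance of 1.54 Å at the product end of the path and a C1-C6 distance of 1.53 Å.

How far the bonding has moved can be read from the electron distribution. Charges are IAO charges and bond orders are Wiberg bond orders in the IAO basis, at B3LYP-D3(BJ)/def2-SVP. The bond order of C4-C8 at the transition state, 0.33, and that of C1-C6, 0.34, are about the same. The three bonds drawn double in the open chain appear as C4-C5 with a bond order of 1.50 at the transition state, C2-C1 with a bond order of 1.47 and C8-C6 with a bond order of 1.54. The inner bond of the diene appears as C5-C2 with a bond order of 1.37. C4-C8 has made 33% of its change in bond order, and C1-C6 has made 34% of its change in bond order. C1-C6 and C4-C8 are about equally far along at the transition state. On average the two forming bonds stand at 34% of their change in bond order at the transition state. The blind forecast that the transition state would be central does not hold: the transition state is early.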